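`Br[C:8]([CH:5]=[CH2:9])=[CH2:1].C1CC1[CH:4]=[O:2]`

Reading off the drawing: a bromine sits on C8, an inner carbon of the diene `Br[C:8]([CH:5]=[CH2:9])=[CH2:1]`, right next to the reacting end C1. The other inner carbon, C5, carries a hydrogen and stands next to the reacting end C9. Both ends, C1 and C9, are plain methylene carbons. The partner `C1CC1[CH:4]=[O:2]` is an aldehyde: C4 carries a hydrogen and a cyclopropyl group, and O2 is its carbonyl oxygen. The whole step as drawn: `Br[C:8]([CH:5]=[CH2:9])=[CH2:1].C1CC1[CH:4]=[O:2]>>Br[C:8]1=[CH:5][CH2:9][O:2][C@@H:4](C2CC2)[CH2:1]1`.

The step drawn here, read from left to right, is a hetero-Diels-Alder reaction of a diene with a heterodienophile.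

Two bonds form: C1-C4 and C9-O2. Nothing breaks outright on the way to the product `Br[C:8]1=[CH:5][CH2:9][O:2][C@@H:4](C2CC2)[CH2:1]1`, a six-membered ring of five carbons and one oxygen, O2. C4-O2 drops to a single bond. On the diene side, C1-C8 and C5-C9 each drop to a single bond, while C8-C5 rises to a double bond. Note for later: C4 is drawn as a stereocentre in the product, bonded to O2, C1, the cyclopropyl group and a hydrogen. The bromine-bearing C8 is a ring alkene carbon there.

Reaction energies are differences between the separate, relaxed molecules of the two sides; one set of geometries, optimised at B3LYP-D3(BJ)/def2-SVP, serves both levels; electronic energies in the gas phase are used throughout. At B3LYP/def2-SVP this step's reaction energy is -19.7 kcal/mol; at B3LYP-D3(BJ)/def2-SVP it is -25.5 kcal/mol: the reaction energy shifts by -5.8 kcal/mol. For this class (648 counted steps), shifts run from -8.3 kcal/mol to -5.1 kcal/mol in eight cases of ten, with a median of -6.7 kcal/mol; this step is among those counted and lies inside that span. With a further step of this class in hand, its reaction energy at B3LYP/def2-SVP less 6.7 kcal/mol stands for the one at B3LYP-D3(BJ)/def2-SVP, usually to within 1.6 kcal/mol, as far as that span reaches from the median; the margin is on the shift between the two levels alone, not on how accurate either level is. On this step: -19.7 kcal/mol less 6.7 kcal/mol gives -26.4 kcal/mol, against -25.5 kcal/mol at B3LYP-D3(BJ)/def2-SVP; the difference, 0.9 kcal/mol, is inside the margin.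

How often such an estimate holds was counted on some computed cases of the class; for further cases it may hold less often.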